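On the left of `C[Si:1](C)(C)[CH2:9][C:2](c1ccccc1F)=[O:8]>>C[Si:1](C)(C)[O:8][C:2](c1ccccc1F)=[CH2:9]`, the silicon Si1 carries three methyl groups and the methylene carbon C9. The step drawn here, read from left to right, is a 1,3-shift of a silyl group from carbon to oxygen.

C9 bears two hydrogens, and its remaining bond goes to the carbonyl carbon C2. C2 has a double bond to the oxygen O8 and a single bond to a six-membered benzene ring. That ring has one fluorine, on the ring carbon next to the one bonded to C2. The starting molecule is therefore a ketone, with the trimethylsilyl group on the methylene carbon at one side of the carbonyl and the fluorinated ring at the other. O8 has C2 as its one neighbour. Reading along the chain, Si1 is joined to C9, C9 to C2 and C2 to O8, four atoms in a row with silicon at one end and oxygen at the other.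

The drawing has one molecule on each side, with no other reagent and no formal charge. The three methyl groups stay on Si1, the fluorinated ring stays on C2, and both hydrogens stay on C9. Four bonds take part. Si1-O8 forms and Si1-C9 breaks. C9-C2 rises to a double bond, and C2-O8 drops to a single bond. The product, `[CH2:9]=[C:2]([O:8][Si:1](C)(C)C)c1ccccc1F`, is a silyl enol ether: O8 now bears the trimethylsilyl group, and C9 is a terminal methylene carbon, double-bonded to C2.

Barriers from the reactant at its lowest located minimum, in electronic energy, in the gas phase, on geometries optimised at B3LYP-D3(BJ)/def2-SVP. From B3LYP-D3(BJ)/def2-SVP to ωB97M-V/def2-TZVP this step's barrier goes from 34.9 kcal/mol to 30.6 kcal/mol: by -4.3 kcal/mol. That move has a median of -3.5 kcal/mol in its class (83 steps computed alike) and runs from -4.1 kcal/mol to -2.8 kcal/mol in eight of ten: this step lies under the lower end of that span. What to allow for on a next step of this class computed alike: 0.7 kcal/mol around the barrier at B3LYP-D3(BJ)/def2-SVP with the class's median added, as in eight of ten or more of these steps. On this step itself 34.9 kcal/mol with the median added gives 31.4 kcal/mol, 0.8 kcal/mol from the 30.6 kcal/mol at ωB97M-V/def2-TZVP: outside that allowance; without the median added the miss is 4.3 kcal/mol; this step is itself among the 83 steps counted.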